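The forecaster could see the drawn structures, the list of bonds that change, and the method to be used. It saw no energy, no distance and no bond order. The reactant is `C=NCC(C)C#N`, and the products are `C=CC` and `C=NC#N`; with labels the step reads `C=[N:5][CH2:7][CH:3](C)[C:2]#N>>C[CH:3]=[CH2:7].C=[N:5][C:2]#N`.

From the drawing alone the bookkeeping is simple. In the reactant the cyano carbon C2 sits on C3, C3 is bonded to C7, and C7 is bonded to the imine nitrogen N5. In the products N5 carries the cyano group and the carbon chain is an alkene. N5-C2 forms, C3-C2 breaks, C7-N5 breaks, and C3-C7 rises to a double bond. The four reacting atoms C2, C3, C7 and N5 make up a ring of four at the saddle point. No hydrogen changes its place.

The forecaster reasoned that the lone pair on the imine nitrogen could begin bonding to the nitrile carbon while the old bond to carbon was hardly stretched. It thought the cyano group would be a good migrating group, able to keep partial bonding to both of its partners in a bridged arrangement. The forecaster argued that the methyl group should help the developing alkene. Against this, it judged that a tight four-membered arrangement and two single bonds to be given up in one event should be costly, and it expected a large barrier on that account. The forecaster assumed that the energy change between the two sides would be small, so it expected a balanced transition state. It pictured the cyano carbon hanging about evenly between its old and its new partner, with both contacts expected to be stretched beyond a normal bond.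

Now the geometry of the saddle point. The calculation gives lengths of 1.49 Å for N5-C2 and 1.71 Å for C3-C2 and 2.01 Å for C7-N5 at the transition state. To judge what these distances mean for the bonding, one convention is needed: bond orders are Wiberg bond orders in the IAO basis and charges are IAO charges, at B3LYP-D3(BJ)/def2-SVP on the data set's geometries. The calculation then gives a bond order of 0.89 for N5-C2 at the transition state, a bond order of 0.66 for C3-C2 and a bond order of 0.47 for C7-N5. The bond of the coming alkene shows a bond order of 1.21 for C3-C7. On how far each has come: N5-C2 has made 72% of its change in bond order, and C3-C2 has made 36% of its change in bond order. For the third bond, C7-N5 has made 54% of its change in bond order. Across the set, on average the three forming and breaking bonds stand at 54% of their change in bond order.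

The next question is how high the saddle point stands. A word on convention: unless something else is named, an energy here is an electronic energy at B3LYP-D3/TZVP in the gas phase, and a barrier is counted from the reactant as the data set optimised it on its own. The saddle point and the energies, at B3LYP-D3/TZVP, come from the RGD1 data set, which assigned the saddle point to this reaction with a trained classifier and reports no path followed from it at a DFT level; ours, on the data set's geometries, are the bond orders and charges, at B3LYP-D3(BJ)/def2-SVP. For the forward step the calculation gives a 74.9 kcal/mol barrier in electronic energy at B3LYP-D3/TZVP in the gas phase (above the reactant as the data set optimised it on its own). Between the two sides it gives a reaction energy in electronic energy at B3LYP-D3/TZVP in the gas phase (between the molecules of the two sides, each as the data set optimised it on its own) that comes to 26.7 kcal/mol. At this level, with the products separate, the calculation gives a larger energy change than the forecaster assumed. For the way back it gives a reverse barrier of 48.3 kcal/mol in electronic energy at B3LYP-D3/TZVP in the gas phase (above the separate products, each as the data set optimised it on its own).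

That leaves the comparison, item by item. On the barrier: the blind forecast of 48.0 kcal/mol for the barrier in electronic energy at B3LYP-D3/TZVP in the gas phase (above the reactant as the data set optimised it on its own) was 26.9 kcal/mol too low. On the new bond to nitrogen: the blind forecast of 2.00 Å for N5-C2 at the transition state was 0.51 Å too long. On the old bond of the cyano group: the forecast of 2.10 Å for C3-C2 was 0.39 Å too long. On the character of the saddle point: the blind forecast that the transition state would be central holds: the transition state is central.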